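`C=CCc1[c:8]([O-:6])cc(c(c1)/C=C1/C(=O)N(C(C)C)C(=O)S1)OC.C=C[CH2:5][Br:7]`

The two bonds at stake are O6-C5 and C5-Br7, in this reaction: `C=CCc1[c:8]([O-:6])cc(c(c1)/C=C1/C(=O)N(C(C)C)C(=O)S1)OC.C=C[CH2:5][Br:7]>>C1(=O)/C(=C/c2c(OC)c[c:8](c(CC=C)c2)[O:6][CH2:5]C=C)SC(=O)N1C(C)C.[Br-:7]`

O6 carries the negative charge of the substrate and sits on the ring carbon C8. C5 is the methylene carbon of the allyl bromide and bears Br7. O6-C5 forms and C5-Br7 breaks. In the product O6 is bonded to C5, and Br7 stands alone with the negative charge. The allyl group on the ring, the methoxy group and the five-membered ring with sulfur are drawn alike on both sides. What happens here is an SN2 attack on an alkyl halide by an aryloxide.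

How high is the saddle point between these two sides? Does its height stay one number when the kind of energy changes, or when the zero of the count changes?

The height needs a convention: barriers count from the separate molecules, in gas-phase electronic energy, save where noted. The neural network potential OrbMol v2 yielded energies and structures. The step then has a barrier of 6.0 kcal/mol in electronic energy above the separate molecules. The path was followed from one starting conformer.

What becomes of that number in free energy? The low modes enter that energy after Grimme: each vibration's entropy lies between that of a harmonic oscillator and that of a free rotor, the softer the vibration the closer to the rotor, while zero-point energy and enthalpy stay harmonic. The barrier from the isolated molecules goes up by 13.6 kcal/mol once free energy (Grimme's treatment of low modes, 1 atm and 298 K) takes the place of electronic energy. The same saddle point now stands at a barrier of 19.6 kcal/mol in free energy above the isolated molecules.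

From where is the barrier counted? Two partners meet in this step, and that offers two zeros. From the two partners' complex the electronic barrier is 10.6 kcal/mol higher than from the separated molecules. The calculation places the saddle point at a barrier of 16.6 kcal/mol in electronic energy above the complex of the two partners. Beside it stands a barrier of 17.1 kcal/mol in free energy above the complex of both partners. The potential was built to copy ωB97M-V/def2-TZVPD.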